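`[CH3:5][OH:6].C/[N:2]=[CH:1]/c1ccoc1`

You have two bonds to make, H5-C1 and H6-N2, and two to break, H5-C5 and O6-H6, in this reaction: `[CH3:5][OH:6].C/[N:2]=[CH:1]/c1ccoc1>>[CH2:5]=[O:6].C[NH:2][CH2:1]c1ccoc1`. The step drawn here, read from left to right, is an uncatalysed transfer of two hydrogens from an alcohol to an imine. What are the two molecules? The alcohol is methanol, `[CH3:5][OH:6]`: C5 carries three hydrogens, H5 among them, and O6 carries H6. The imine is `C/[N:2]=[CH:1]/c1ccoc1`: N2 bears a methyl group and stands double-bonded to C1, and C1 bears one hydrogen and a furan ring, a ring of five atoms with one oxygen in it. Which hydrogens leave methanol? One from each of its labelled atoms: H5 from C5 and H6 from O6. What becomes of the two heavy-atom bonds? C5-O6 rises to a double bond, and C1-N2 drops to a single bond. The new molecules are formaldehyde, `[CH2:5]=[O:6]`, and the amine `C[NH:2][CH2:1]c1ccoc1`, in which N2 now bears the former H6 and C1 now bears the former H5 as its second hydrogen. Barriers from the separated molecules, in electronic energy, in the gas phase, on geometries optimised at B3LYP-D3(BJ)/def2-SVP. Between B3LYP-D3(BJ)/def2-SVP and B3LYP-D3(BJ)/def2-TZVP this step's barrier moves by +5.3 kcal/mol: from 21.6 kcal/mol to 26.9 kcal/mol. The class's own record, 92 steps computed alike: a median move of +5.8 kcal/mol, eight of ten from +5.0 kcal/mol to +6.7 kcal/mol: this step lies inside that span. The rule to carry over to a next step of this class computed alike: barrier at B3LYP-D3(BJ)/def2-SVP plus the class's median gives the barrier at B3LYP-D3(BJ)/def2-TZVP, within 0.9 kcal/mol for eight of ten or more of the steps counted. Taken as it is, this step's barrier at B3LYP-D3(BJ)/def2-SVP misses the one at B3LYP-D3(BJ)/def2-TZVP by 5.3 kcal/mol; once the median is added the distance is 0.5 kcal/mol (the sum: 27.4 kcal/mol): within the allowance. The 92 steps counted include this step.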